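In `CC(=O)[N-:4][N+:7](C)=[CH2:1].COC[CH:9]=[CH2:3]>>COC[C@H:9]1[N:4](C(C)=O)[N:7](C)[CH2:1][CH2:3]1`, two bonds have to be made, C1-C3 and N4-C9. C1-N7 drops to a single bond, and C3-C9 drops to a single bond. The step drawn here, read from left to right, is a 1,3-dipolar cycloaddition of an azomethine imine to an alkene. The dipole `[CH2:1]=[N+:7](C)[N-:4]C(C)=O` is a neutral molecule with two formal charges on adjacent atoms: N4 is negative and N7 is positive. N4 bears an acetyl group, attached through the carbonyl carbon. N7 is the middle atom of the dipole and bears a methyl group. C1, at the other end of the dipole from N4, is a methylene carbon with two hydrogens. The alkene `[CH2:3]=[CH:9]COC` is terminal: C3 is its methylene end, and C9 carries one hydrogen and the methoxymethyl group. In the product `COC[C@@H:9]1[CH2:3][CH2:1][N:7](C)[N:4]1C(C)=O`, a five-membered ring of C1, C3, C9, N4 and N7 is new, and the formal charges are gone. C1 and C3 are now ring methylene carbons joined to each other. N4 now bears C9, and C9 is a stereocentre, drawn as one configuration. The geometries come from B3LYP-D3(BJ)/def2-SVP; the barriers, electronic energies in the gas phase, count from the separated molecules. The barrier of this step: 3.3 kcal/mol at B3LYP-D3(BJ)/def2-SVP; 8.3 kcal/mol at B3LYP-D3(BJ)/def2-TZVP; the move, +5.0 kcal/mol. The 97 steps of its class computed alike show +4.2 kcal/mol in the median for that change, eight of ten between +3.5 kcal/mol and +5.0 kcal/mol: this step lies at the upper edge of that span. The barrier at B3LYP-D3(BJ)/def2-TZVP of a next step computed alike is estimated by its barrier at B3LYP-D3(BJ)/def2-SVP with the class's median added, give or take 0.8 kcal/mol: of the steps counted, eight of ten or more bear that out. Left as it stands, this step's 3.3 kcal/mol at B3LYP-D3(BJ)/def2-SVP lies 5.0 kcal/mol from its barrier at B3LYP-D3(BJ)/def2-TZVP; the class's median added gives a sum of 7.5 kcal/mol, 0.8 kcal/mol away: within the allowance. The 97 steps counted include this step.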